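Student: How high is the barrier when the ethyl group of `[H]/N=C(\C)C(O)NCC` hands two hydrogens over to the imine, and what does the transition state look like?

Tutor: Let us begin as a forecaster did who saw only the drawn structures and no number. The forecaster thought of the step as a double hydrogen transfer in a single event. It reasoned that the two hydrogens would have to travel through rings of different size, so that the arrangement at the top should be awkward to reach. The forecaster argued that the neighbouring methyl and hydroxyl groups would offer no help with the cost of breaking two strong bonds between carbon and hydrogen. A barrier above that of ordinary hydrogen shifts was therefore expected. The forecaster pictured both hydrogens roughly midway at the top, and it guessed stretched lengths for the new bond to the imine carbon and for the breaking bond at the methyl carbon. The forecaster judged that the trade of an imine for an enamine should leave the energy roughly even, so that the transition state would be central.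

Now the structures themselves, read with their labels: `[H]/[N:1]=[C:2](\C)C(O)N[CH2:3][CH3:9]>>C[CH:2](C(O)N[CH:3]=[CH2:9])[NH2:1]`. In the reactant, N1 and C2 are the imine pair. C3 is the methylene carbon of the ethyl group and carries H3. C9 is the methyl carbon next to it and carries H9. In the product `[CH2:9]=[CH:3]NC(O)[CH:2](C)[NH2:1]`, the former H3 sits on C2 and the former H9 sits on N1. That means C2-H3 forms and N1-H9 forms, while C3-H3 breaks and C9-H9 breaks. C3-C9 rises to a double bond, and C2-N1 drops to a single bond. At the transition state the reacting atoms form a ring of six atoms.

Take the hydrogen that goes to carbon. The optimised saddle point has C2-H3 measuring 1.23 Å at the transition state, against C2-H3 measuring 1.11 Å at the product end of the path. On that length, the blind forecast of 1.40 Å for C2-H3 at the transition state is 0.17 Å longer than the calculated value. The bond that H3 leaves behind appears as C3-H3 measuring 1.63 Å.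

Turn next to the hydrogen that goes to nitrogen. It starts from C9-H9 measuring 1.10 Å at the reactant end of the path, and at the top of the path the calculation finds C9-H9 measuring 1.25 Å at the transition state. The forecast of 1.38 Å for C9-H9 is 0.13 Å longer than the calculated value and counts as a hit. Its new partner is still some way off, with N1-H9 measuring 1.51 Å.

Your question about the height needs a convention before any value: energies are given in electronic energy at B3LYP-D3(BJ)/def2-SVP in the gas phase, unless something else is named, and a barrier is counted from the minimum at the reactant end of the path. The climb then comes out as a 63.3 kcal/mol barrier in electronic energy above the minimum at the reactant end of the path at B3LYP-D3(BJ)/def2-SVP in the gas phase. As to that height, the blind forecast of 62.0 kcal/mol for the barrier in electronic energy above the minimum at the reactant end of the path at B3LYP-D3(BJ)/def2-SVP in the gas phase lies 1.3 kcal/mol under the calculated value and counts as a hit. The two ends of the path are separated by a reaction energy of 6.5 kcal/mol in electronic energy between the minima at the two ends of the path at B3LYP-D3(BJ)/def2-SVP in the gas phase. At this level, the step is more uphill than the roughly even trade that the forecaster expected.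

What remains is where on the path the saddle point lies, and for that we count how far each bond has come. A word on terms: by bond order is meant the Wiberg bond order in the IAO basis, by charge the IAO charge. For the hydrogen H3, C2-H3 has covered 70% of the way to its product bond order at the transition state, and C3-H3 has covered 72% of the way to its product bond order. For the hydrogen H9, N1-H9 has covered 34% of the way to its product bond order, and C9-H9 has covered 36% of the way to its product bond order. Against the forecaster's picture of both hydrogens roughly midway, H3 is past that point and H9 falls short of it. Between the two new bonds, at the transition state, C2-H3 is further along than N1-H9. Averaged over the set, the four forming and breaking bonds have made 53% of their change in bond order on average at the transition state. Regarding the position of the saddle point, the blind forecast that the transition state would be central holds: this is a central transition state.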